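`C[C:4]1=[CH:1][CH:8]([OH:5])ON1`

C4-O5 has to form and C8-O5 has to break in `C[C:4]1=[CH:1][CH:8]([OH:5])ON1>>C[C:4]1([OH:5])NO[CH:8]=[CH:1]1`. On a sketch, a hydroxyl group and a double bond trade places on the ring. The ring as drawn has five atoms on both sides: the carbons C4, C1 and C8, then an oxygen and a nitrogen. In the reactant, C4 carries the methyl group and is double-bonded to C1, while C8 carries the hydroxyl group. In the product, the methyl group and the hydroxyl group both stand on C4, and the double bond lies between C1 and C8. In the same step C4-C1 drops to a single bond and C8-C1 rises to a double bond. The ring nitrogen keeps its hydrogen on both sides. C1 stands between C4 and C8, so O5 has to cross from one end of that run of three carbons to the other.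

In the calculation, O5, C8, C1 and C4 form a ring of four atoms at the transition state. Two things stay open for anyone planning around this step: where the transition state lies on the way, and whether the two carbon-oxygen bonds change together or one after the other.

Unless something else is named, an energy here is an electronic energy at B3LYP-D3(BJ)/def2-SVP in the gas phase, and a barrier is counted from the minimum at the reactant end of the path. By bond order is meant the Wiberg bond order in the IAO basis, by charge the IAO charge. Watch O5 between C8 and C4: at 25% of the stretch of the path in which the bonds change the electronic energy at B3LYP-D3(BJ)/def2-SVP in the gas phase is 48.7 kcal/mol above the minimum at the reactant end of the path, with C4-O5 at 2.51 Å (bond order 0.08), C8-O5 at 1.99 Å (0.55).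

Where does the transition state lie? The transition state comes at 48% of the stretch of the path in which the bonds change, and judged by how far the bond changes have come at the transition state, 48% on average (under 40% early, over 60% late), the transition state is central; the per cent of the stretch says where it lies on the way, which is another measure. The climb to that point comes out as a 59.8 kcal/mol barrier in electronic energy above the minimum at the reactant end of the path at B3LYP-D3(BJ)/def2-SVP in the gas phase. For the same climb the calculation also gives a 57.5 kcal/mol barrier in electronic energy above the minimum at the reactant end of the path at ωB97M-V/def2-TZVP//B3LYP-D3(BJ)/def2-SVP in the gas phase. The path has a single stage.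

Do C4-O5 and C8-O5 change together or one after the other? Along the path C4-O5 lags behind C8-O5. C8-O5 reaches half of its change at 29% of the stretch of the path in which the bonds change, and C4-O5 reaches half of its change at 71% of that stretch.

Turn to C4-O5 and C8-O5 once more: at 97% of the stretch of the path in which the bonds change the electronic energy at B3LYP-D3(BJ)/def2-SVP in the gas phase is 20.3 kcal/mol above the minimum at the reactant end of the path, with C4-O5 at 1.61 Å (bond order 0.82), C8-O5 at 2.66 Å (0.03). The point at 97% of that stretch is not the path's end: its energy stands 16.1 kcal/mol above the minimum at the product end of the path. The step as a whole carries a reaction energy of 4.2 kcal/mol in electronic energy between the minima at the two ends of the path at B3LYP-D3(BJ)/def2-SVP in the gas phase.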